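I start with what the forecaster could see. It had the two drawn structures, the list of bonds that change, the level and the medium. It had no energy, no length and no bond order from the calculation.

The open chain is `C/[N:4]=[C:2](C)\[C:8](O)=[CH:9]\O`. The ring is `C[N:4]1[C:2](C)=[C:8](O)[C@@H:9]1O`. I read the chain as N4, C2, C8, C9, with double bonds drawn at both ends. N4 carries a methyl group. C2 carries another. C8 and C9 each carry a hydroxyl group. In the ring, C9-N4 forms. C8-C9 drops to a single bond. C8-C2 rises to a double bond. C2-N4 drops to a single bond. Four atoms make up the ring, and the same four make up the reacting ring at the transition state.

Now the forecaster's reasoning. The forecaster thought that closing an open chain to a four-membered ring should cost energy. It reasoned that the chain would give up its conjugation on closing. The forecaster argued that the barrier would have to sit above the energy of the ring. It reasoned that the two hydroxyl groups and the nitrogen would do nothing to ease the twist of the chain. The forecaster expected one continuous closure, with the new bond growing while the chain twists. The forecaster inferred that a product lying high in energy should pull the transition state toward the product side. It therefore expected the new bond to be short at that point. For the barrier, the forecaster pictured an intrinsic cost of closure with the energy of the ring added on top.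

I turn to the calculation, geometry before energy. On the course of the closure, the path has a single stage. The calculation gives C9-N4 at 2.13 Å at the transition state, and it gives C9-N4 at 1.52 Å at the product end of the path.

How far along are the bonds? One convention comes in at this point: the charges are IAO charges and the bond orders are of Wiberg's kind, in the IAO basis, at B3LYP-D3(BJ)/def2-SVP. The calculation puts C9-N4 with a bond order of 0.49 at the transition state, beside C8-C9 with a bond order of 1.23. The inner pair reads as C8-C2 with a bond order of 1.47 and C2-N4 with a bond order of 1.28. By this count, C9-N4 has covered 50% of the way to its product bond order.

The two atoms that join come next. At the start the calculation finds a charge of -0.02 e on C9 at the reactant end of the path and a charge of -0.29 e on N4. At the saddle point it finds a charge of 0.07 e on C9 at the transition state and a charge of -0.33 e on N4.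

Now I need energies. The convention is this: unless something else is named, an energy here is an electronic energy at M06-2X/def2-TZVP on geometries from B3LYP-D3(BJ)/def2-SVP in the gas phase, and a barrier is counted from the minimum at the reactant end of the path. For the ring against the open chain, the calculation gives a reaction energy of 15.4 kcal/mol in electronic energy between the minima at the two ends of the path at M06-2X/def2-TZVP//B3LYP-D3(BJ)/def2-SVP in the gas phase. For the climb, it gives a 50.1 kcal/mol barrier in electronic energy above the minimum at the reactant end of the path at M06-2X/def2-TZVP//B3LYP-D3(BJ)/def2-SVP in the gas phase.

I go through the guesses one at a time. On the new bond: the blind forecast of 2.02 Å for C9-N4 at the transition state came out 0.11 Å too short, which counts as a hit. On where the saddle point sits along the path: the blind forecast that the transition state would be late does not hold: the transition state is central. On the height of the climb: the blind forecast of 39.0 kcal/mol for the barrier in electronic energy above the minimum at the reactant end of the path at M06-2X/def2-TZVP//B3LYP-D3(BJ)/def2-SVP in the gas phase came out 11.1 kcal/mol too low.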